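Take the drawing with me, and start at the reacting atoms: `Fc1c(F)c(F)c([N:5]=[N+:6]=[N-:4])c(F)c1F.COC(=O)C[C:7]#[CH:3]>>COC(=O)C[c:7]1[n:5](-c2c(F)c(F)c(F)c(F)c2F)[n:6][n:4][cH:3]1`. What sits on them? N5 carries the pentafluorophenyl ring, N6 stands in the middle of the azide chain, and N4 is the open end of that chain. On the other molecule, C3 carries a hydrogen atom, and C7 carries a methylene group that leads on to the ester group. Partner A is `[N-:4]=[N+:6]=[N:5]c1c(F)c(F)c(F)c(F)c1F`, which bears N4, N5 and N6, and partner B is `[CH:3]#[C:7]CC(=O)OC`, which bears C3 and C7. As drawn, from left to right, this step is a 1,3-dipolar cycloaddition of an azide to an alkyne.

Which bonds have to form? Two bonds form, N5-C7 and N4-C3. The product is drawn with a ring of five atoms, and you will find the ester arm on it next to the fluorinated ring.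

What might you foresee from the structures alone? The forecaster reasoned that the fluorinated ring would lower the orbitals of the azide. It thought that the filled orbital of the alkyne would then donate into the empty orbital of the azide. The forecaster inferred that the largest coefficients of those two orbitals would sit on N4 and C3. N4-C3 should therefore be the more developed bond at the transition state, and N5-C7 should lag. The forecaster expected the substituents on N5 and C7 to hold that second bond back. The lagging bond should also be the longer of the two. For the climb, the forecaster argued that the azide would lose its conjugation on the way up. It thought the fluorines should ease the climb, and it assumed that the substituted end would make the climb harder.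

Now go to the saddle point. How long are the forming bonds? The optimised structure has lengths of 2.23 Å for N5-C7 and 2.13 Å for N4-C3 at the transition state, and it has a single imaginary frequency of 430i cm-1. The blind forecast of 2.30 Å for N5-C7 at the transition state was 0.07 Å too long, which counts as a hit. The forecast of 2.15 Å for N4-C3 was 0.02 Å too long, which counts as a hit.

How far has each bond come? The charges are IAO charges and the bond orders are of Wiberg's kind, in the IAO basis, at B3LYP-D3(BJ)/def2-SVP. N5-C7 has made 20% of its change in bond order at the transition state, and N4-C3 has made 25% of its change in bond order. The blind forecast that N4-C3 would be further along than N5-C7 at the transition state stays open: the calculation does not settle it. The bonds of the two partners still show an N6-N4 bond order of 2.14 at the transition state and a C7-C3 bond order of 2.53. The two forming bonds have made 22% of their change in bond order on average. The transition state is early, and the path has a single stage.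

Now for the energies. Unless something else is named, an energy here is an electronic energy at ωB97M-V/def2-TZVP on geometries from B3LYP-D3(BJ)/def2-SVP in the gas phase and a barrier is counted from the complex of the two partners. How high is the climb? The calculation gives a barrier of 23.4 kcal/mol at ωB97M-V/def2-TZVP//B3LYP-D3(BJ)/def2-SVP in the gas phase, in electronic energy, above the complex of the two partners. The blind forecast of 22.5 kcal/mol for the barrier in electronic energy above the complex of the two partners at ωB97M-V/def2-TZVP//B3LYP-D3(BJ)/def2-SVP in the gas phase was 0.9 kcal/mol too low, which counts as a hit.

What does it cost to bend each partner into shape? The electronic distortion energy of partner B at B3LYP-D3(BJ)/def2-SVP in the gas phase, 8.0 kcal/mol, is smaller than that of partner A, 20.6 kcal/mol. The 20.6 kcal/mol of electronic energy to distort partner A, the 8.0 kcal/mol of electronic energy to distort partner B and the electronic interaction energy of -21.4 kcal/mol between them add up to the barrier of 7.2 kcal/mol in electronic energy above the separated molecules at B3LYP-D3(BJ)/def2-SVP in the gas phase.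

Where does the step end? The new ring has N5-C7 at 1.37 Å at the product end of the path and N4-C3 at 1.37 Å. For the step as a whole, the calculation has a reaction energy of -65.6 kcal/mol at ωB97M-V/def2-TZVP//B3LYP-D3(BJ)/def2-SVP in the gas phase, in electronic energy, between the minima at the two ends of the path.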